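Which bonds have to be made and broken, between which labelled atoms, in `C[C:2]1(C)[CH:7]=[C:4](c2ccc(Br)cc2)[CH:6]=[CH:3][S:5]1>>C[C:2](C)=[CH:7]/[C:4](c1ccc(Br)cc1)=[CH:6]\[CH:3]=[S:5]`, and what stands at those atoms?

As drawn, from left to right, this step is a six-electron ring opening of a 2H-thiopyran, in which the bond from sulfur to the saturated ring carbon breaks, to an open-chain thiocarbonyl compound with a cis middle double bond.

S5-C2 breaks, and it is the one bond drawn as lost outright; no pair of atoms unbonded on the left is joined on the right. Between atoms bonded on both sides, S5-C3 rises to a double bond, C2-C7 rises to a double bond and C4-C6 rises to a double bond, while C7-C4 drops to a single bond and C6-C3 drops to a single bond.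

The molecule on the left is a neutral six-membered ring of one sulfur atom and five carbon atoms. Its atoms run S5, C2, C7, C4, C6, C3 and close back on S5. C2 carries two methyl groups, and C4 carries a para-bromophenyl group. C7, C6 and C3 carry one hydrogen each.

The molecule on the right is a neutral isomer of the ring, in which the reacting atoms form an open chain with C2 and S5 at its ends. S5 has C3 as its one neighbour and carries nothing else. C3 is the thiocarbonyl carbon. C2, the saturated ring carbon on the left, is an alkene carbon on the right. Along the chain from C2 to S5, three double bonds alternate with two single bonds.

All energies are electronic energies in the gas phase; only the level of the energy changes: the geometries are those of B3LYP-D3(BJ)/def2-SVP; a reaction energy is the difference between the reactant and the product, each at its lowest located minimum. The reaction energy of this step is 19.8 kcal/mol at M06-2X/def2-TZVP, 21.2 kcal/mol at ωB97M-V/def2-TZVP; the shift is +1.4 kcal/mol. Among the 290 steps counted for this class, the shift has a median of +1.4 kcal/mol, eight of ten from +0.8 kcal/mol to +1.7 kcal/mol; among those counted, this step lies inside that span. For a further step of this class, the reaction energy at ωB97M-V/def2-TZVP is estimated as the one at M06-2X/def2-TZVP plus 1.4 kcal/mol, allowing 0.6 kcal/mol (how far the span above reaches from its median); that margin is on the change of level alone. On this step 19.8 kcal/mol plus 1.4 kcal/mol gives 21.2 kcal/mol, which is the value computed at ωB97M-V/def2-TZVP to the tenth.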